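In `C/[C:3](=[NH+:4]\[CH-:5]N)[CH2:8]O>>C/[C:3]([NH:4][CH2:5]N)=[CH:8]\O` one hydrogen changes carbons: C5-H8 forms and C8-H8 breaks, in the same step. What else does the drawing demand? C3-C8 rises to a double bond, and C3-N4 drops to a single bond. The two carbons that pass H8 between them are no neighbours: C3 and N4 stand in the chain that joins them. In the reactant N4 carries a formal positive charge and C5 a formal negative one; the product has neither charge.

What has to be known next is where the structures come from. The saddle point and the minima on both sides were optimised at B3LYP-D3(BJ)/def2-SVP, and every other level is a single point on those geometries.

How high is the barrier to this hydrogen shift, and how far apart do the two ends of the path lie? What follows is electronic energy at B3LYP-D3(BJ)/def2-SVP in the gas phase wherever nothing else is named, with each barrier counted from the minimum at the reactant end of the path. The shift of H8 meets a barrier of 40.2 kcal/mol in electronic energy above the minimum at the reactant end of the path at B3LYP-D3(BJ)/def2-SVP in the gas phase. The step carries a reaction energy in electronic energy between the minima at the two ends of the path at B3LYP-D3(BJ)/def2-SVP in the gas phase that comes to -25.4 kcal/mol.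

A sceptic takes that as one pair of numbers from one level. How far do they differ at other levels on those geometries? Start with the level that shares its basis set. Here the calculation finds a barrier of 41.6 kcal/mol in electronic energy above the minimum at the reactant end of the path at B3LYP/def2-SVP//B3LYP-D3(BJ)/def2-SVP in the gas phase. And the two ends? The step now carries a reaction energy in electronic energy between the minima at the two ends of the path at B3LYP/def2-SVP//B3LYP-D3(BJ)/def2-SVP in the gas phase that comes to -25.2 kcal/mol. How large is the shift against the geometry's own level? Set against B3LYP-D3(BJ)/def2-SVP, B3LYP/def2-SVP//B3LYP-D3(BJ)/def2-SVP raises the barrier, counted from the minimum at the reactant end of the path, by 1.3 kcal/mol, both in electronic energy in the gas phase.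

Two levels remain, each with another functional and another basis set. What barrier does the saddle point have at the first of them? On the same geometries the calculation yields a barrier of 42.0 kcal/mol in electronic energy above the minimum at the reactant end of the path at M06-2X/def2-TZVP//B3LYP-D3(BJ)/def2-SVP in the gas phase. For the ends of the path there is a reaction energy in electronic energy between the minima at the two ends of the path at M06-2X/def2-TZVP//B3LYP-D3(BJ)/def2-SVP in the gas phase that comes to -30.3 kcal/mol. And the shift? Set against B3LYP-D3(BJ)/def2-SVP, M06-2X/def2-TZVP//B3LYP-D3(BJ)/def2-SVP raises the barrier, counted from the minimum at the reactant end of the path, by 1.7 kcal/mol, both in electronic energy in the gas phase.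

That leaves one level, and the same three questions. The barrier comes out as a barrier of 39.7 kcal/mol in electronic energy above the minimum at the reactant end of the path at ωB97M-V/def2-TZVP//B3LYP-D3(BJ)/def2-SVP in the gas phase. The two ends are separated by a reaction energy in electronic energy between the minima at the two ends of the path at ωB97M-V/def2-TZVP//B3LYP-D3(BJ)/def2-SVP in the gas phase that comes to -31.9 kcal/mol. What remains to ask is the shift against the geometry's own level. Set against B3LYP-D3(BJ)/def2-SVP, ωB97M-V/def2-TZVP//B3LYP-D3(BJ)/def2-SVP moves the barrier, counted from the minimum at the reactant end of the path, by 0.5 kcal/mol, which counts as about the same, both in electronic energy in the gas phase.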